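Read from left to right, `CO[C@@H:2]1[C:9](=O)[CH:7]=[C:6]1F>>CO/[CH:2]=[C:6](\F)[CH:7]=[C:9]=O` asks for one bond to break, C9-C2, and for no new bond between atoms that were apart. The drawn ring has four atoms, C2, C9, C7 and C6: C2 bears the methoxy group and a hydrogen, C9 the carbonyl oxygen, and C6 the fluorine. Three further bonds change their drawn order in the same step. C9-C7 rises to a double bond, C6-C2 rises to a double bond, and C7-C6 drops to a single bond. The open chain runs from C2, which keeps the methoxy group, through C6, which keeps the fluorine, and C7 to C9, which keeps its oxygen. The step drawn here, read from left to right, is an electrocyclic ring opening of a cyclobutenone to a vinylketene.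

The saddle point and the minima on both sides were optimised at B3LYP-D3(BJ)/def2-SVP, and every other level named below is a single point on those geometries. How high is the barrier of this step, what reaction energy stands beside it, and how far do the two numbers differ from level to level? Energies are given in electronic energy at B3LYP-D3(BJ)/def2-SVP in the gas phase, unless something else is named, and a barrier is counted from the reactant at its lowest located minimum. Computed directly on the optimised structures, the step has an 18.7 kcal/mol barrier in electronic energy above the reactant at its lowest located minimum at B3LYP-D3(BJ)/def2-SVP in the gas phase. Beside it stands a -3.9 kcal/mol reaction energy in electronic energy between the separate, relaxed molecules of the two sides at B3LYP-D3(BJ)/def2-SVP in the gas phase.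

What do the numbers become when the basis set of the optimisation is replaced and the rest of the level is kept? On those geometries, that replacement yields an 18.0 kcal/mol barrier in electronic energy above the reactant at its lowest located minimum at B3LYP-D3(BJ)/def2-TZVP//B3LYP-D3(BJ)/def2-SVP in the gas phase. For the two sides, the calculation has a -4.5 kcal/mol reaction energy in electronic energy between the separate, relaxed molecules of the two sides at B3LYP-D3(BJ)/def2-TZVP//B3LYP-D3(BJ)/def2-SVP in the gas phase. In electronic energy in the gas phase, the change from B3LYP-D3(BJ)/def2-SVP to B3LYP-D3(BJ)/def2-TZVP//B3LYP-D3(BJ)/def2-SVP moves the barrier, counted from the reactant at its lowest located minimum, by 0.7 kcal/mol, which counts as about the same.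

Another functional enters next, in three levels taken one basis set after another. On the same geometries, the first of the three yields a 23.2 kcal/mol barrier in electronic energy above the reactant at its lowest located minimum at M06-2X/6-31G(d)//B3LYP-D3(BJ)/def2-SVP in the gas phase. Its value for the two sides is a -0.2 kcal/mol reaction energy in electronic energy between the separate, relaxed molecules of the two sides at M06-2X/6-31G(d)//B3LYP-D3(BJ)/def2-SVP in the gas phase. In electronic energy in the gas phase, the change from B3LYP-D3(BJ)/def2-SVP to M06-2X/6-31G(d)//B3LYP-D3(BJ)/def2-SVP raises the barrier, counted from the reactant at its lowest located minimum, by 4.5 kcal/mol. The second of the three yields a 22.3 kcal/mol barrier in electronic energy above the reactant at its lowest located minimum at M06-2X/6-311+G(d,p)//B3LYP-D3(BJ)/def2-SVP in the gas phase. Its value for the two sides is a -1.4 kcal/mol reaction energy in electronic energy between the separate, relaxed molecules of the two sides at M06-2X/6-311+G(d,p)//B3LYP-D3(BJ)/def2-SVP in the gas phase. In electronic energy in the gas phase, the change from B3LYP-D3(BJ)/def2-SVP to M06-2X/6-311+G(d,p)//B3LYP-D3(BJ)/def2-SVP raises the barrier, counted from the reactant at its lowest located minimum, by 3.6 kcal/mol. The third yields a 22.3 kcal/mol barrier in electronic energy above the reactant at its lowest located minimum at M06-2X/def2-TZVP//B3LYP-D3(BJ)/def2-SVP in the gas phase. Its value for the two sides is a -2.1 kcal/mol reaction energy in electronic energy between the separate, relaxed molecules of the two sides at M06-2X/def2-TZVP//B3LYP-D3(BJ)/def2-SVP in the gas phase. In electronic energy in the gas phase, the change from B3LYP-D3(BJ)/def2-SVP to M06-2X/def2-TZVP//B3LYP-D3(BJ)/def2-SVP raises the barrier, counted from the reactant at its lowest located minimum, by 3.6 kcal/mol.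

One level remains, with a third functional. On those geometries, it yields a 23.4 kcal/mol barrier in electronic energy above the reactant at its lowest located minimum at ωB97X-D/6-311+G(d,p)//B3LYP-D3(BJ)/def2-SVP in the gas phase. For the two sides of the step, the calculation has a 1.5 kcal/mol reaction energy in electronic energy between the separate, relaxed molecules of the two sides at ωB97X-D/6-311+G(d,p)//B3LYP-D3(BJ)/def2-SVP in the gas phase. In electronic energy in the gas phase, the change from B3LYP-D3(BJ)/def2-SVP to ωB97X-D/6-311+G(d,p)//B3LYP-D3(BJ)/def2-SVP raises the barrier, counted from the reactant at its lowest located minimum, by 4.7 kcal/mol.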